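Which bonds have to be made in `Br[C:7]([CH:8]=[CH2:4])=[CH2:6].O=C1C=C(Br)C(=O)[CH:1]=[CH:5]1>>O=C1C=C(Br)C(=O)[C@H:1]2[CH2:6][C:7](Br)=[CH:8][CH2:4][C@@H:5]12`? Two, C4-C5 and C6-C1. And what has to give way for them? Look at the double bonds as drawn. C4-C8 drops to a single bond, C7-C6 drops to a single bond, and C5-C1 drops to a single bond, while C8-C7 rises to a double bond. Now follow the atoms round in the product: C1, C6, C7, C8, C4, C5 and back to C1, so a new six-membered ring closes, fused to the ring that already holds C5 and C1. C7 keeps its bromine. The other bromine stays on the ring with the two carbonyl groups. As drawn, from left to right, this step is a Diels-Alder reaction.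

Where does the calculation put the saddle point? There the reacting atoms form a ring of six atoms, and the shape is endo. The saddle point and the minima on both sides were optimised at B3LYP-D3(BJ)/def2-SVP, in gas phase, and that is the geometry's own level. Every other level you meet here is a single point on those geometries. A barrier in a paper always belongs to some level, so two questions are open for you. How high is this barrier at each level? And how far does the number differ from level to level?

Unless something else is named, barriers are counted from the separated molecules and given in electronic energy, in the gas phase, at B3LYP-D3(BJ)/def2-SVP. Start with the dispersion term: at B3LYP-D3(BJ)/def2-SVP, in electronic energy, the D3(BJ) dispersion term lowers the barrier, counted from the separated molecules, by 14.1 kcal/mol. Now take a second basis set: from B3LYP-D3(BJ)/def2-SVP to B3LYP-D3(BJ)/6-31G(d)//B3LYP-D3(BJ)/def2-SVP the barrier, counted from the separated molecules, moves by 0.1 kcal/mol: the two values count as about the same; both barriers are in electronic energy in the gas phase. Next in line: from B3LYP-D3(BJ)/def2-SVP to M06-2X/def2-TZVP//B3LYP-D3(BJ)/def2-SVP the barrier, counted from the separated molecules, rises by 6.8 kcal/mol; both barriers are in electronic energy in the gas phase. One more level remains: from B3LYP-D3(BJ)/def2-SVP to PBE0-D3(BJ)/def2-TZVP//B3LYP-D3(BJ)/def2-SVP the barrier, counted from the separated molecules, rises by 1.4 kcal/mol; both barriers are in electronic energy in the gas phase.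

So how high is the barrier itself? One set of structures, the saddle point and the minima on both sides as optimised at B3LYP-D3(BJ)/def2-SVP, gives a barrier in electronic energy above the separated molecules in the gas phase of 5.8 kcal/mol at B3LYP-D3(BJ)/def2-SVP, 19.9 kcal/mol at B3LYP/def2-SVP, 5.7 kcal/mol at B3LYP-D3(BJ)/6-31G(d), 12.6 kcal/mol at M06-2X/def2-TZVP and 7.2 kcal/mol at PBE0-D3(BJ)/def2-TZVP.

Now the two ends of the path. How do the product and the reactants stand against each other? The computed step carries a -44.7 kcal/mol reaction energy between the separate, relaxed molecules of the two sides, in electronic energy at B3LYP-D3(BJ)/def2-SVP in the gas phase. Beside it stands a -35.4 kcal/mol reaction energy between the separate, relaxed molecules of the two sides, in electronic energy at B3LYP/def2-SVP//B3LYP-D3(BJ)/def2-SVP in the gas phase. Next comes a -44.1 kcal/mol reaction energy between the separate, relaxed molecules of the two sides, in electronic energy at B3LYP-D3(BJ)/6-31G(d)//B3LYP-D3(BJ)/def2-SVP in the gas phase. Then you have a -43.4 kcal/mol reaction energy between the separate, relaxed molecules of the two sides, in electronic energy at M06-2X/def2-TZVP//B3LYP-D3(BJ)/def2-SVP in the gas phase. Closing the round is a -48.6 kcal/mol reaction energy between the separate, relaxed molecules of the two sides, in electronic energy at PBE0-D3(BJ)/def2-TZVP//B3LYP-D3(BJ)/def2-SVP in the gas phase.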